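Look at the drawing and a cyano group sits on each partner, right on a carbon that has to react: `C/[N+:1]([CH2-:5])=[CH:8]\C#N.C/[CH:4]=[CH:6]/C#N>>C[N:1]1[CH2:5][C@@H:6](C#N)[C@H:4](C)[C@@H:8]1C#N`. The step drawn here, read from left to right, is a 1,3-dipolar cycloaddition of an azomethine ylide to an alkene.

Take the ylide, `C/[N+:1]([CH2-:5])=[CH:8]\C#N`, from its nitrogen outward. N1 carries a methyl group and a formal positive charge. One neighbour is C5, a methylene end with two hydrogens and a formal negative charge. The other neighbour is C8, tied to N1 by a double bond as drawn, and C8 has one hydrogen and a cyano group. The two carbon ends of this molecule differ: C5 has nothing on it beyond its hydrogens, while C8 has the cyano group.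

The alkene, `C/[CH:4]=[CH:6]/C#N`, has its carbon-carbon double bond between C4 and C6, each with one hydrogen. C4 carries a methyl group and C6 a cyano group, and these two groups are drawn trans across the double bond.

The reacting carbons are four: C5 and C8 on the ylide, C4 and C6 on the alkene. The pairing in the drawn reaction is crosswise: the methylene end C5 bonds to the cyano-bearing C6, and the cyano-bearing C8 bonds to the methyl-bearing C4. Two bonds form in this step, C5-C6 and C8-C4, and C4-C6 drops to a single bond, as does N1-C8.

The product, `C[C@H:4]1[C@H:6](C#N)[CH2:5][N:1](C)[C@H:8]1C#N`, holds a new five-membered ring of one nitrogen and four carbons, with no formal charge. N1 is a neutral ring nitrogen that keeps its methyl group, C5 is a ring methylene, C6 and C8 each bear a cyano group, and C4 bears a methyl group.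

Counted from the complex of the two partners: electronic energies, gas phase, geometries from B3LYP-D3(BJ)/def2-SVP throughout. This step's numbers are for its exo transition state. A complex of the two molecules lies 7.6 kcal/mol below them at M06-2X/def2-TZVP, and the saddle point 0.9 kcal/mol below them: counted from the separated molecules the barrier would be negative, so the barriers here count from the complex. At M06-2X/def2-TZVP this step's barrier is 6.7 kcal/mol, at ωB97M-V/def2-TZVP 6.1 kcal/mol: a move by -0.6 kcal/mol. The class's own record, 308 steps computed alike: a median move of -0.3 kcal/mol, eight of ten from -0.6 kcal/mol to +0.2 kcal/mol: this step lies at the lower edge of that span. A small median move, -0.3 kcal/mol: what counts on a next step of this class computed alike is the allowance, 0.5 kcal/mol around the barrier at M06-2X/def2-TZVP with the median added: it held in eight of ten or more of these steps. On this step itself 6.7 kcal/mol with the median added gives 6.4 kcal/mol, 0.3 kcal/mol from the 6.1 kcal/mol at ωB97M-V/def2-TZVP: within that allowance; taken as it is, the barrier at M06-2X/def2-TZVP misses that at ωB97M-V/def2-TZVP by 0.6 kcal/mol; this step is itself among the 308 steps counted.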